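Q: What happens to the atoms in this step, and what barrier goes with it, both here and for a further step of the same class?

A: Start from the drawing, `Brc1ccc(CC[S@H+:6][SiH2-:3])cc1>>Brc1ccc(CC[S:6][SiH3:3])cc1`. As drawn, from left to right, this step is a shift of a hydrogen from sulfur to silicon in the Lewis adduct of a silylene with a single thiol molecule, the second half of the insertion into the S-H bond, computed in the gas phase. In the reactant, S6 holds three partners: H6, Si3 and the methylene end of a two-carbon chain. That chain runs to a benzene ring with a bromine para to the chain. S6 bears the formal positive charge and is drawn with a defined configuration. Si3 bears the formal negative charge and carries two hydrogens of its own, with no carbon group on it. S6-H6 breaks, H6 passes to Si3, and the new bond Si3-H6 forms. In the product, S6 has two partners, the methylene carbon and Si3, and no formal charge. Si3 has four partners, three hydrogens and S6, and no formal charge either. All barriers rest on electronic energies from B3LYP-D3(BJ)/def2-SVP; no structure was relaxed in a solvent model: each such model acts on the gas-phase geometries as they are; as its zero a barrier has the reactant at its lowest located minimum. For this step a barrier of 14.8 kcal/mol in the gas phase stands beside one of 17.1 kcal/mol in a conductor-like polarizable continuum model of toluene, and the shift is +2.3 kcal/mol. In the class as counted, 141 steps, this change of medium moves the barrier by +2.0 kcal/mol in the median; +1.5 kcal/mol to +2.4 kcal/mol covers eight of ten steps; this step belongs to those counted and lies within that span. If a further step of this class is in question, the class's rule gives that step's barrier in the conductor-like model of toluene as the one in the gas phase plus 2.0 kcal/mol; the margin that goes with the estimate is 0.5 kcal/mol (so far does the span reach from its median); such a margin leaves the continuum model's own error aside. On the present step 14.8 kcal/mol plus 2.0 kcal/mol comes out at 16.8 kcal/mol, and the calculation in the conductor-like model of toluene has 17.1 kcal/mol, so that 0.3 kcal/mol lies between the two, inside the margin; had nothing been added, 2.3 kcal/mol would lie between the two.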